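`[H]/[N:2]=[C:5](/[C:3](N)=[N:1]/C)[N:7](C)N`

You have to make N7-N1 and break N7-C5 in this step: `[H]/[N:2]=[C:5](/[C:3](N)=[N:1]/C)[N:7](C)N>>C[N:1]([C:3](N)=[C:5]=[NH:2])[N:7](C)N`. In this step a nitrogen-nitrogen bond forms, a carbon-nitrogen bond breaks, a carbon-carbon single bond becomes a double bond and a carbon-nitrogen double bond becomes a single bond; the steps of its class, steps that start from one molecule, taken from a public data set and computed anew, all share this pattern of bonds between the same elements. The class takes in which changing bonds share an atom and leaves out all else in a structure; in size the members go up to 9 non-hydrogen atoms.

What are you looking at in the reactant? It is an open chain in which two amidine carbons, C5 and C3, are joined to each other. C5 carries N2 by a double bond, and N2 bears one hydrogen. The third neighbour of C5 is N7, the inner nitrogen of a hydrazine unit, with a methyl group and a terminal amino group on it. C3 carries an amino group and a double bond to N1, and N1 bears a methyl group. Where does N7 go? It leaves C5 and lands on N1. C3-N1 drops to a single bond, and C5-C3 rises to a double bond. At the transition state four of the labelled atoms, N7, N1, C3 and C5, form a ring, and N2 lies outside it. And what is new in the product? There is a chain of three nitrogens, and N1 now bears its methyl group, N7 and C3. C5 now has two neighbours, with a double bond to C3 and a double bond to N2. The product is a ketenimine.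

Geometries from B3LYP-D3(BJ)/def2-SVP; on them electronic energies in the gas phase, barriers from the minimum at the reactant end of the path. Between M06-2X/def2-TZVP and ωB97M-V/def2-TZVP this step's barrier moves by -0.2 kcal/mol: from 96.5 kcal/mol to 96.3 kcal/mol. Its class, 67 steps computed alike, has a median of -1.4 kcal/mol for that change, with eight of ten from -2.2 kcal/mol to -0.8 kcal/mol: this step lies over the upper end of that span. What carries over to a next step computed alike is the barrier at M06-2X/def2-TZVP plus the class's median, with an allowance of 0.8 kcal/mol, as an estimate of the barrier at ωB97M-V/def2-TZVP: in the class itself that held for eight of ten or more of the steps. If nothing is added, this step's barrier at M06-2X/def2-TZVP is 0.2 kcal/mol off the one at ωB97M-V/def2-TZVP; once the median is added the distance is 1.2 kcal/mol (the sum: 95.1 kcal/mol): outside the allowance; for this one step adding the median widens the miss. This step belongs to the 67 steps counted.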